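Reading the structures in `C1CC[CH:2]=[C:8]([CH:3]=[CH2:7])C1.N#C[C:5]#[CH:1]>>N#C[C:5]1=[CH:1][C@@H:2]2CCCC[C:8]2=[CH:3][CH2:7]1`: the cyano group sits on C5 of the alkyne, and C1 carries one hydrogen. In the six-membered ring, C2 and C8 share the double bond. C8 also carries the vinyl group C3-C7, and C2 bears one hydrogen. Two bonds form, C7-C5 and C2-C1. C3-C8 rises to a double bond, C7-C3 drops to a single bond, C8-C2 drops to a single bond, and the triple bond C5-C1 becomes a double bond. At the transition state the reacting atoms form a ring of six atoms.

As drawn, from left to right, this step is a Diels-Alder reaction with an alkyne as the dienophile.

The forecaster reasoned that alkyl substitution would enrich the diene and that the cyano group would withdraw density from the alkyne, and it thought the frontier orbitals would match well. An alkyne should still be somewhat less reactive than a comparable alkene. The forecaster judged the diene only moderately activated. It also expected a small cost for the s-cis arrangement. For the energy of the whole step, the forecaster reasoned that two pi bonds would give way to two sigma bonds. It expected a strongly downhill step, though less so than with an alkene, since it mistook the product for a conjugated cyclohexadiene; in fact the saturated C2 and C7 separate the ring's double bonds, and alkynes generally give more exothermic Diels-Alder reactions than alkenes do.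

Now the calculation. Here the level is ωB97M-V/def2-TZVP//B3LYP-D3(BJ)/def2-SVP in the gas phase, energies are told in electronic energy and a barrier is measured from the separated molecules, save where something else is named. The calculation gives the saddle point an 18.3 kcal/mol barrier in electronic energy above the separated molecules at ωB97M-V/def2-TZVP//B3LYP-D3(BJ)/def2-SVP in the gas phase. The blind forecast of 21.0 kcal/mol for the barrier in electronic energy above the separated molecules at ωB97M-V/def2-TZVP//B3LYP-D3(BJ)/def2-SVP in the gas phase turned out 2.7 kcal/mol too high.

Moving on from bare electronic energy, the next kind brings a 19.3 kcal/mol barrier in electronic energy with zero-point energy above the separated molecules at ωB97M-V/def2-TZVP//B3LYP-D3(BJ)/def2-SVP in the gas phase. After that stands an 18.5 kcal/mol barrier in enthalpy above the separated molecules at ωB97M-V/def2-TZVP//B3LYP-D3(BJ)/def2-SVP in the gas phase. Then comes a 30.6 kcal/mol barrier in free energy (harmonic, 1 atm) above the separated molecules at ωB97M-V/def2-TZVP//B3LYP-D3(BJ)/def2-SVP in the gas phase. The treatment of low modes after Grimme gives each vibration an entropy between that of a harmonic oscillator and that of a free rotor, nearer the rotor the softer the vibration, while zero-point energy and enthalpy stay harmonic. Applying it yields a 31.0 kcal/mol barrier in free energy (low modes after Grimme, 1 atm) above the separated molecules at ωB97M-V/def2-TZVP//B3LYP-D3(BJ)/def2-SVP in the gas phase. The standard state is the final switch, and here the calculation has a 28.7 kcal/mol barrier in free energy (harmonic, 1 M) above the separated molecules at ωB97M-V/def2-TZVP//B3LYP-D3(BJ)/def2-SVP in the gas phase. Its counterpart is a 29.1 kcal/mol barrier in free energy (low modes after Grimme, 1 M) above the separated molecules at ωB97M-V/def2-TZVP//B3LYP-D3(BJ)/def2-SVP in the gas phase.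

On to other levels, with the geometries kept: keeping the structures of the saddle point and of the minima on both sides as B3LYP-D3(BJ)/def2-SVP gave them, the barrier in electronic energy above the separated molecules in the gas phase is 12.1 kcal/mol at B3LYP-D3(BJ)/def2-SVP, 14.5 kcal/mol at B3LYP-D3(BJ)/def2-TZVP, 15.5 kcal/mol at M06-2X/6-31G(d), 11.9 kcal/mol at PBE0-D3(BJ)/def2-TZVP and 18.3 kcal/mol at ωB97M-V/def2-TZVP. Taking the basis first, in electronic energy in the gas phase, the change from B3LYP-D3(BJ)/def2-SVP to B3LYP-D3(BJ)/def2-TZVP//B3LYP-D3(BJ)/def2-SVP raises the barrier, counted from the separated molecules, by 2.4 kcal/mol. A second comparison: in electronic energy in the gas phase, the change from B3LYP-D3(BJ)/def2-SVP to M06-2X/6-31G(d)//B3LYP-D3(BJ)/def2-SVP raises the barrier, counted from the separated molecules, by 3.4 kcal/mol. And a third: in electronic energy in the gas phase, the change from B3LYP-D3(BJ)/def2-SVP to PBE0-D3(BJ)/def2-TZVP//B3LYP-D3(BJ)/def2-SVP moves the barrier, counted from the separated molecules, by 0.2 kcal/mol: the two values count as about the same.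

Solvent comes at the end of the list. With the first continuum treatment, at B3LYP-D3(BJ)/def2-SVP, in electronic energy, a conductor-like polarizable continuum model of acetonitrile in place of the gas phase lowers the barrier, counted from the separated molecules, by 1.1 kcal/mol. Its partner case reads the same way round: at B3LYP-D3(BJ)/def2-SVP, in electronic energy, the SMD (solvation model based on density) continuum model of acetonitrile in place of the gas phase lowers the barrier, counted from the separated molecules, by 1.4 kcal/mol. Turning to the other solvent, at B3LYP-D3(BJ)/def2-SVP, in electronic energy, a conductor-like polarizable continuum model of toluene in place of the gas phase moves the barrier, counted from the separated molecules, by 0.5 kcal/mol: the two values count as about the same. The second model there agrees in form: at B3LYP-D3(BJ)/def2-SVP, in electronic energy, the SMD (solvation model based on density) continuum model of toluene in place of the gas phase moves the barrier, counted from the separated molecules, by 0.3 kcal/mol: the two values count as about the same.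

The step ends with a -62.6 kcal/mol reaction energy in electronic energy between the minima at the two ends of the path at ωB97M-V/def2-TZVP//B3LYP-D3(BJ)/def2-SVP in the gas phase. Beside it stands a -61.1 kcal/mol reaction energy in electronic energy between the minima at the two ends of the path at B3LYP-D3(BJ)/def2-SVP in the gas phase. The other count comes to a -68.4 kcal/mol reaction energy in electronic energy between the separate, relaxed molecules of the two sides at ωB97M-V/def2-TZVP//B3LYP-D3(BJ)/def2-SVP in the gas phase. The blind forecast of -42.0 kcal/mol for the reaction energy in electronic energy between the separate, relaxed molecules of the two sides at ωB97M-V/def2-TZVP//B3LYP-D3(BJ)/def2-SVP in the gas phase turned out 26.4 kcal/mol too high.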